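Three carbonyl groups stand in a row in the reactant, and the reacting atoms lie at the hydrazide end of that row: `NC(=O)[C:7](=O)[C:5](=[O:6])[NH:9]N>>[O+:6]#[C-:5].NC(=O)[C:7](=O)[NH:9]N`. The steps classed with this one are steps that start from one molecule, taken from a public data set and computed anew; they share one pattern of bonds with it: a carbon-nitrogen bond forms, a carbon-carbon bond breaks, a carbon-nitrogen bond breaks and a carbon-oxygen double bond becomes a triple bond. The sorting looks at the changing bonds and at which of them share an atom, at nothing beyond in the molecule; the members hold up to 10 non-hydrogen atoms.

The reactant `N[NH:9][C:5](=[O:6])[C:7](=O)C(N)=O` is an open chain. At one end stands a primary amide group, whose carbonyl carbon is bonded to C7. C7 is a ketone carbon: it carries its own oxygen and is also bonded to C5. C5 is the carbonyl carbon of the hydrazide group and bears O6 as well as N9. N9 carries one hydrogen and a terminal amino group, and as drawn it has no bond to C7. Neither C5 nor C7 carries a hydrogen. In the step, C5-C7 and N9-C5 break, N9-C7 forms, and C5-O6 becomes a triple bond. At the saddle point, C5, C7 and N9 form a ring of three atoms, with O6 outside it. Two molecules result. One is carbon monoxide, `[C-:5]#[O+:6]`, in which C5 bears O6 alone, with a formal negative charge on C5 and a formal positive charge on O6. The other, `N[NH:9][C:7](=O)C(N)=O`, holds the new bond N9-C7: C7 now bears N9, its own oxygen and the amide carbonyl carbon.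

Both barriers count from the minimum at the reactant end of the path, at B3LYP-D3(BJ)/def2-SVP, with geometries and harmonic frequencies of that level, as an ideal gas at 298.15 K and 1 atm; in this class one molecule passes through the saddle point. From electronic to Gibbs free energy a barrier adds three changes: zero-point energy, thermal enthalpy, and entropy times minus the temperature. This step's barrier is 55.1 kcal/mol in electronic energy and 53.9 kcal/mol in free energy: a correction of -1.2 kcal/mol. Counted over 61 of the class's steps, the correction has a median of -2.4 kcal/mol; the middle four fifths reach from -3.4 kcal/mol to -1.4 kcal/mol; the step told here lies over that range. With 2.4 kcal/mol taken off, the electronic barrier met the barrier in free energy within 1.0 kcal/mol in at least four of five counted steps; the same serves for a further step of the class. Checked on this step itself: 52.7 kcal/mol from the rule, 53.9 kcal/mol from the calculation, a distance of 1.2 kcal/mol, outside the margin.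

How often such an estimate holds was counted on some computed cases of the class; for further cases it may hold less often.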